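Let us begin with what the two paths share. We draw the same two molecules for both, the azide `CS(=O)(=O)[N:3]=[N+:9]=[N-:6]` and the vinyl ether `CC(C)O[CH:7]=[CH2:1]`. In the azide, N3 carries the methylsulfonyl group, N9 is the middle nitrogen of the chain and N6 is the bare terminal nitrogen. In the vinyl ether, C7 carries the isopropoxy oxygen and C1 is the methylene end. Whichever way the molecules meet, the two ends of the nitrogen chain bond to the two carbons of the alkene, and a ring of five atoms closes that contains N3, N9, N6, C1 and C7. On both paths C7-C1 drops to a single bond and N3-N9 drops to a single bond.

The paths part ways over the pairing of the ends. On the substituted carbon at substituted nitrogen path, N3 bonds to C7 and N6 bonds to C1, and the two groups end up on neighbouring ring atoms: `CS(=O)(=O)[N:3]=[N+:9]=[N-:6].CC(C)O[CH:7]=[CH2:1]>>CC(C)O[C@H:7]1[N:3](S(C)(=O)=O)[N:9]=[N:6][CH2:1]1`. On the substituted carbon at terminal nitrogen path, N3 bonds to C1 and N6 bonds to C7, and C1 stands between the two substituted ring atoms: `CS(=O)(=O)[N:3]=[N+:9]=[N-:6].CC(C)O[CH:7]=[CH2:1]>>CC(C)O[C@H:7]1[N:6]=[N:9][N:3](S(C)(=O)=O)[CH2:1]1`. Each path makes two new bonds, and on each the reacting atoms form a ring of five atoms at the transition state.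

What is open? How high is the barrier on each path, and how do the two barriers compare? How far has each new bond come at the saddle point, and do the two new bonds of a path keep pace?

For the bond changes we need a yardstick: the bond orders are of Wiberg's kind, in the IAO basis, at B3LYP-D3(BJ)/def2-SVP. We take the substituted carbon at substituted nitrogen path and stop at its saddle point. There N3-C7 stands at 17% of its change in bond order at the transition state of the substituted carbon at substituted nitrogen path, while N6-C1 stands at 41% of its change in bond order. For the pair, the two forming bonds have made 29% of their change in bond order on average. Now we move to the substituted carbon at terminal nitrogen path and stop at its saddle point. Here N3-C1 stands at 37% of its change in bond order at the transition state of the substituted carbon at terminal nitrogen path, and N6-C7 stands at 37% of its change in bond order.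

Now we can put energies on the board. Here the level is ωB97M-V/def2-TZVP//B3LYP-D3(BJ)/def2-SVP in the gas phase, energies are told in electronic energy and a barrier is measured from the separated molecules, save where something else is named. Going from the substituted carbon at terminal nitrogen path to the substituted carbon at substituted nitrogen path lowers the barrier in electronic energy above the separated molecules at ωB97M-V/def2-TZVP//B3LYP-D3(BJ)/def2-SVP in the gas phase by 10.8 kcal/mol, from 23.4 kcal/mol to 12.6 kcal/mol. Between the two pairings, the substituted carbon at substituted nitrogen path is favoured over the substituted carbon at terminal nitrogen path, of the paths computed.

What sets the two saddle points apart? We ask one thing at a time. Where do they stand along their paths? The transition state is early in both paths. How much bond making has gone on at each? The mean share of their change in bond order that the two forming bonds have made at the transition state of the substituted carbon at substituted nitrogen path, 29%, is smaller than that at the transition state of the substituted carbon at terminal nitrogen path, 37%. Do the two new bonds keep pace within a path? The synchronicity at the transition state of the substituted carbon at substituted nitrogen path, 0.59, is smaller than that at the transition state of the substituted carbon at terminal nitrogen path, 1.00. And on the substituted carbon at substituted nitrogen path, which of the two new bonds has come further? At the transition state of the substituted carbon at substituted nitrogen path, N3-C7 is less advanced than N6-C1.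

Now we leave the saddle points and look at the two rings themselves. In `CC(C)O[C@@H:7]1[CH2:1][N:6]=[N:9][N:3]1S(C)(=O)=O` N3 is joined to C7, and in `CC(C)O[C@@H:7]1[CH2:1][N:3](S(C)(=O)=O)[N:9]=[N:6]1` N3 is joined to C1. What reaction energy does each ring come to? For the two rings, the reaction energy in electronic energy between the separate, relaxed molecules of the two sides at ωB97M-V/def2-TZVP//B3LYP-D3(BJ)/def2-SVP in the gas phase on the substituted carbon at terminal nitrogen path, -28.3 kcal/mol, is higher than that on the substituted carbon at substituted nitrogen path, -30.9 kcal/mol. Finally we write up the same pair of barriers from the geometry optimisations: the barrier in electronic energy above the separated molecules at B3LYP-D3(BJ)/def2-SVP in the gas phase on the substituted carbon at terminal nitrogen path, 14.6 kcal/mol, is higher than that on the substituted carbon at substituted nitrogen path, 3.9 kcal/mol.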